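`Cl[C:9]([CH:1]=[C:8]=[O:10])=[O:7].COC[C:6](C)=[O:2]>>COC[C@:6]1(C)[O:7][C:9](Cl)=[CH:1][C:8](=[O:10])[O:2]1`

`Cl[C:9]([CH:1]=[C:8]=[O:10])=[O:7].C[C:6](C(F)(F)F)=[O:2]>>C[C@:6]1(C(F)(F)F)[O:7][C:9](Cl)=[CH:1][C:8](=[O:10])[O:2]1`

Read from left to right, both reactions drawn here are of one class: each is a [4+2] cycloaddition of an alpha-oxoketene with a carbonyl compound to a 1,3-dioxin-4-one.

Same in both: the alpha-oxoketene partner, a single molecule that is both a ketene and an acid chloride. C1 carries one hydrogen and links the ketene carbon C8, double-bonded to O10, to the acid chloride carbon C9, which holds the chlorine and the double bond to O7. That gives the chain O7, C9, C1, C8, the four-atom part of the cycloaddition. The other partner in each case is a ketone, with C6 double-bonded to O2 and a methyl group on C6. Two bonds form, O7-C6 and C8-O2, and no bond breaks outright; C6-O2, O7-C9 and C1-C8 each drop to a single bond, and C9-C1 rises to a double bond. The one change sits on C6: the methoxymethyl member has a methoxymethyl group there, the trifluoromethyl member a trifluoromethyl group. Either way the group is attached directly to a reacting atom, C6, which gains the bond to O7. Each product is a six-membered ring with two oxygens in it. In that ring O7 and O2 both hang on C6, C9 keeps the chlorine, and C8 keeps O10 as its carbonyl oxygen.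

Which barrier is the lower is said only for gaps over 1.0 kcal/mol; no structure is optimised anew for either level: the geometries are those of B3LYP-D3(BJ)/def2-SVP; a barrier means, for both members, the height above the separated molecules; electronic energy and the gas phase apply to every barrier here.

At M06-2X/def2-TZVP one finds a barrier of 3.6 kcal/mol for the methoxymethyl member and of 8.4 kcal/mol for the trifluoromethyl member: the methoxymethyl member has the lower barrier, by 4.8 kcal/mol.

The methoxymethyl member's barrier stands at 2.9 kcal/mol and the trifluoromethyl member's at 7.3 kcal/mol at ωB97M-V/def2-TZVP; the methoxymethyl member's is the lower by 4.4 kcal/mol.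

The methoxymethyl member's barrier moves by -0.7 kcal/mol from M06-2X/def2-TZVP to ωB97M-V/def2-TZVP, the trifluoromethyl member's by -1.1 kcal/mol; the gap, the trifluoromethyl member's barrier less the methoxymethyl member's, goes from +4.8 kcal/mol to +4.4 kcal/mol: a move of 0.4 kcal/mol.

Over 628 counted pairs, made of 377 reactions of this class, a barrier's move has a median size of 1.3 kcal/mol, a gap's move one of 0.3 kcal/mol, and eight of ten gaps move by no more than 0.6 kcal/mol; among the 302 pairs with a called gap at M06-2X/def2-TZVP the order is the same at ωB97M-V/def2-TZVP for 245, the other way round for none and too close to call for 57; this pair is among those counted.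

Where a further pair of the class comes in, what the gap is at M06-2X/def2-TZVP serves as the estimate at ωB97M-V/def2-TZVP, and eight of ten stay within 0.6 kcal/mol of that; against a gap's 0.3 kcal/mol, a barrier's own median move is 1.3 kcal/mol: twice as much or more; how true either level is lies outside these numbers.

Worked on this pair: a move of 0.4 kcal/mol, within the allowance of 0.6 kcal/mol; the pair's order holds: the methoxymethyl member has the lower barrier at M06-2X/def2-TZVP and at ωB97M-V/def2-TZVP.

How often such an estimate holds was counted on some computed cases of the class; for further cases it may hold less often.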